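I start with what is drawn. The reactant is `C=[C:7]([O:3]C)[N:1](C(N)=O)[NH2:8]`. C7 is a vinyl carbon. It carries a methoxy group through O3, a terminal methylene group, and N1. N1 bears a carbamoyl group and the amino nitrogen N8. H8 sits on N8.

The products are methanol, `C[OH:3]`, and `[H]/[N:8]=[N+:1](\C(N)=O)[C-:7]=C`. In that second product N1 is drawn with a positive charge and C7 with a negative one. So I can list the changes. C7-O3 breaks. N8-H8 breaks. O3-H8 forms. The bond N1-N8, single in the reactant, rises to a double bond. The reacting atoms H8, N8, N1, C7 and O3 make a ring of five atoms at the transition state.

What would one expect without any number? The forecaster reasoned that a charge-separated product should be much less stable than the neutral reactant. It reasoned that the barrier would then be at least as high as that energy gap, and that the transition state would sit late. The forecaster thought that the carbamoyl group on N1 would stabilize the positive charge poorly, which should keep the barrier high. On the sequence, the forecaster argued that O3 would be a poor proton acceptor while still attached to C7. It expected the carbon-oxygen bond to stretch at the start, and it expected the proton to move only once O3 had become basic. The path should therefore run in two stages through one transition state. Within the proton shift, the forecaster pictured the oxygen as still distant when the proton set off, so that N8-H8 would change before O3-H8.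

Now I walk the path. I need conventions. For the energies: unless something else is named, an energy here is an electronic energy at B3LYP-D3(BJ)/def2-SVP in the gas phase, and a barrier is counted from the minimum at the reactant end of the path. For the bonds: bond orders are Wiberg bond orders in the IAO basis.

I look at a point in the opening part of the stretch and ask where H8 stands between N8 and O3, and how long the bond to the methoxy group is. The calculation gives a clear answer: at 25% of the stretch of the path in which the bonds change the electronic energy at B3LYP-D3(BJ)/def2-SVP in the gas phase is 38.3 kcal/mol above the minimum at the reactant end of the path, with O3-H8 at 1.74 Å (bond order 0.07), C7-O3 at 1.73 Å (0.77), N8-H8 at 1.02 Å (0.84).

Next I want the top. Where is it? The calculation says that the transition state comes at 57% of the stretch of the path in which the bonds change. I commit to that and check the forecast on position: the blind forecast that the transition state would be late holds: judged by how far the bond changes have come, the transition state is late.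

How high is the top? The calculation gives a barrier of 70.8 kcal/mol in electronic energy above the minimum at the reactant end of the path at B3LYP-D3(BJ)/def2-SVP in the gas phase. A second level on the same geometries gives a barrier of 76.4 kcal/mol in electronic energy above the minimum at the reactant end of the path at ωB97M-V/def2-TZVP//B3LYP-D3(BJ)/def2-SVP in the gas phase. On the height: the blind forecast of 46.0 kcal/mol for the barrier in electronic energy above the minimum at the reactant end of the path at B3LYP-D3(BJ)/def2-SVP in the gas phase came out 24.8 kcal/mol too low.

Now the two bonds to H8. How do they compare at the saddle point? By the calculation, at the transition state, O3-H8 and N8-H8 are about equally far along. On the sequence along the path: the blind forecast that N8-H8 would change before O3-H8 along the path does not hold: along the path O3-H8 and N8-H8 change together. On the shape of the path: the forecast that the path would run in two stages does not hold: the path has a single stage.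

One thing remains. I go to the product end and look at the methanol that has formed, at its distance from C7, and at what the energy is there. The calculation shows that at 98% of the stretch of the path in which the bonds change the electronic energy at B3LYP-D3(BJ)/def2-SVP in the gas phase is 64.6 kcal/mol above the minimum at the reactant end of the path, with O3-H8 at 0.99 Å (bond order 0.73), C7-O3 at 2.49 Å (0.07), N8-H8 at 1.73 Å (0.15).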